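`Clc1ccc([N+:1](=[CH2:3])[CH-:2]/[CH:10]=[CH:9]\[CH3:4])cc1`

On the left of the drawing a methylene end, C3, sits on the nitrogen N1, and a methyl group, C4, sits on the alkene carbon C9: `Clc1ccc([N+:1](=[CH2:3])[CH-:2]/[CH:10]=[CH:9]\[CH3:4])cc1>>Clc1ccc([N:1]([CH3:3])/[CH:2]=[CH:10]\[CH:9]=[CH2:4])cc1`. As drawn, from left to right, this step is a [1,6] shift of hydrogen from a methyl group, cis to the dipole on the far carbon of the vinyl group, to the methylene end of a vinyl azomethine ylide, giving an N-methyl-1-aminodiene.

The ylide on the left carries two formal charges: plus on N1, minus on C2. Its carbon chain runs C2, C10, C9, C4, with a cis double bond between C10 and C9. N1 also bears a phenyl ring with a chlorine para to the nitrogen. The molecule on the right is a neutral aminodiene, with no formal charge on any atom: a chain of four carbons on N1 that ends in a terminal vinyl group.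

One bond is new on the product side, H4-C3, and it makes C3 a methyl group on N1. One bond is gone, H4-C4, and its loss leaves C4 as a terminal methylene. Between the carbon that gives up H4 and the carbon that takes it stand C9, C10, C2 and N1. N1-C3 drops to a single bond. C9-C10 drops to a single bond. C4-C9 rises to a double bond. C10-C2 rises to a double bond, drawn cis on the product side.

Both reaction energies are taken between the reactant and the product, each at its lowest located minimum, the reactant side's energy being taken off the product side's; throughout this class one molecule becomes another; the level is B3LYP-D3(BJ)/def2-SVP in the gas phase, for geometries and harmonic frequencies too. In electronic energy the reaction energy is -25.4 kcal/mol, with zero-point energy -24.1 kcal/mol: this step's correction comes to +1.3 kcal/mol. The correction is a change in zero-point energy, the energy that every vibration keeps even at absolute zero: no molecule is gained or lost here, so the correction reflects stiffer or softer vibrations, not more or fewer of them. For the 17,607 computed steps of whatever class in which one molecule becomes another, the largest with 26 non-hydrogen atoms, the median correction is 0.0 kcal/mol, four in five from -0.9 kcal/mol to +1.9 kcal/mol; without a class to go by, the rule by the count of molecules gives the estimate: the electronic reaction energy itself, with a margin of 1.9 kcal/mol. Counting this class alone, 127 steps give a median correction of +1.0 kcal/mol, four in five between +0.6 kcal/mol and +1.6 kcal/mol; this step's own correction lies inside that range. Knowing the class sharpens the estimate: add 1.0 kcal/mol to the electronic reaction energy of a further step to reach the one with zero-point energy, margin 0.6 kcal/mol (how far that range reaches from its median: at least four in five of the counted steps stay within that margin); what the margin covers is the correction's spread, not the error of a reaction energy; 0.6 kcal/mol on a median correction of 1.0 kcal/mol: more than half: what the class adds for a further step is the direction of the correction more than a number. Here the rule by the count of molecules leaves -25.4 kcal/mol as it stands, and the calculation gives -24.1 kcal/mol: a gap of 1.3 kcal/mol, inside that rule's margin of 1.9 kcal/mol. By the class's median, -25.4 kcal/mol plus 1.0 kcal/mol, the estimate for this step is -24.4 kcal/mol: a gap of 0.3 kcal/mol to the computed -24.1 kcal/mol, inside the class's margin of 0.6 kcal/mol; on this step the class's rule is the closer of the two.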